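What has to happen to the bonds in `Br[C:1]([CH:6]=[CH2:7])=[CH2:3].[CH2:2]=[O:9]>>Br[C:1]1=[CH:6][CH2:7][CH2:2][O:9][CH2:3]1`, and what does the barrier of this step come to in two kinds of calculation? The bonds to be made are C7-C2 and C3-O9; what has to be given up is the double-bond character of C1-C3, C7-C6 and C2-O9. The step drawn here, read from left to right, is a hetero-Diels-Alder reaction of a diene with a heterodienophile. The four-carbon chain of the diene `[CH2:7]=[CH:6][C:1](=[CH2:3])Br` runs C3, C1, C6, C7: C1-C3 and C7-C6 are its two double bonds, and C6-C1 is the single bond that joins them. C3 and C7 are its two methylene ends, each with two hydrogens. C1 carries the bromine and C6 one hydrogen. The heterodienophile `[CH2:2]=[O:9]` is formaldehyde, with C2 as its carbon, bearing two hydrogens, and O9 as its oxygen, which bears nothing further. The pairing as drawn joins C7 to the carbon C2 and C3 to the oxygen O9, so the methylene end next to the bromine-bearing carbon is the one that takes the oxygen. C7-C2 forms as a new carbon-carbon bond and C3-O9 as a new carbon-oxygen bond. C1-C3, C7-C6 and C2-O9 each drops to a single bond, and C6-C1 rises to a double bond. No bond is broken outright. In the product `Br[C:1]1=[CH:6][CH2:7][CH2:2][O:9][CH2:3]1` a new six-membered ring stands, made up of five carbons and one oxygen, with O9 between the methylene groups C2 and C3, and the bromine on C1 of the ring's one double bond, C6-C1. Barriers from the separated molecules, in electronic energy, in the gas phase, on geometries optimised at B3LYP-D3(BJ)/def2-SVP. +0.3 kcal/mol: by so much this step's barrier moves from M06-2X/def2-TZVP, 23.4 kcal/mol, to ωB97M-V/def2-TZVP, 23.7 kcal/mol. That move has a median of -0.2 kcal/mol in its class (638 steps computed alike) and runs from -1.2 kcal/mol to +0.8 kcal/mol in eight of ten: this step lies inside that span. A small median move, -0.2 kcal/mol: on a next step of this class computed alike allow for 1.0 kcal/mol around the barrier at M06-2X/def2-TZVP with the median added: so near the sum came to the barrier at ωB97M-V/def2-TZVP in eight of ten or more of these steps. For this step the sum is 23.2 kcal/mol and the barrier at ωB97M-V/def2-TZVP 23.7 kcal/mol: 0.5 kcal/mol apart, within the allowance.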